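`[CH:2]#[CH:4].Clc1cccc(O[BH:9]Oc2cccc(Cl)c2)c1`

Notes on the reacting atoms as drawn. C2 and C4 are joined by a triple bond, and each carries one hydrogen and nothing else. B9 has three neighbours: H9 and two oxygens. Each oxygen leads on to a six-membered aromatic carbon ring with a chlorine meta to that oxygen, one ring carbon lying between the carbon that holds oxygen and the carbon that holds chlorine. The whole step as drawn: `[CH:2]#[CH:4].Clc1cccc(O[BH:9]Oc2cccc(Cl)c2)c1>>Clc1cccc(O[B:9](Oc2cccc(Cl)c2)[CH:2]=[CH2:4])c1`

The step drawn here, read from left to right, is a hydroboration of an alkyne by a free monomeric borane, boron and hydrogen adding to one side over four centres.

One partner is ethyne, and nothing but the labels tells C2 from C4 in it. The other is a boron hydride with two identical aryloxy groups on boron. Both are neutral as drawn, with no formal charge on any atom, and two molecules on the left give one molecule on the right. H9 is the one named hydrogen, and the two hydrogens already on the alkyne carry no label. Four named atoms take part: C2, C4, B9 and H9. Two bonds form and one breaks: C2-B9 forms, C4-H9 forms, and B9-H9 breaks. C2-C4 is a triple bond on the left and a double bond on the right. New in the product is a vinyl group on boron: C2 now bears B9, its original hydrogen and the double bond to C4; C4 bears the former H9 and its original hydrogen; B9 bears C2 and the two oxygens.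

In this class two molecules meet at the saddle point; level, geometries and harmonic frequencies: B3LYP-D3(BJ)/def2-SVP; ideal gases, 298.15 K, 1 atm each; barriers count from the separated molecules. Zero-point energy, thermal enthalpy and entropy all change on the way up; the first two changes, and minus the temperature times the third, make the electronic barrier a free energy of activation. This step's barrier is 21.1 kcal/mol in electronic energy and 33.1 kcal/mol in free energy: a correction of +12.0 kcal/mol. By itself the entropy term is +12.1 kcal/mol: two molecules that moved freely are one unit at the saddle point, and that motion is now vibration. 76 steps of the class are counted: their median correction is +13.5 kcal/mol, and four of five run from +10.9 kcal/mol to +14.5 kcal/mol; this step's correction lies inside that range. The rule to carry over: electronic barrier plus 13.5 kcal/mol gives the barrier in free energy, within 2.6 kcal/mol for at least four in five counted steps. Here: 34.6 kcal/mol by the sum, 33.1 kcal/mol by the calculation: 1.5 kcal/mol apart, inside the margin.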